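Question: for the step `[H]/N=C1\N[C@H]([C@@H](C[C@@H]2C=C(C)C(=O)O2)[C@@](OCC(F)(F)F)([O-:6])[NH2+:4]CCC)CN1C[C@@H](O)CCO.c1cc[nH:2][c:9](=[O:10])c1>>[H]/N=C1\N[C@H]([C@@H](C[C@@H]2C=C(C)C(=O)O2)[C@@](OCC(F)(F)F)([OH:6])[NH:4]CCC)CN1C[C@@H](O)CCO.c1cc[n:2][c:9]([OH:10])c1`, how high is the barrier and what does the transition state look like?

The forecaster reasoned at first sight that the zwitterion would be a high-energy species in the gas phase. In kind, the step is a proton relay by way of 2-pyridone that turns a zwitterionic tetrahedral adduct into the neutral one.

The substrate carries O6 and N4 on one carbon, together with a trifluoroethoxy group. O6 is drawn with a minus sign and N4 with a plus sign. N4 bears two hydrogens, H4 among them, and a propyl group. The pyridone has H2 on N2, and O10 is doubly bonded to C9, the ring atom next to N2. In the products the former H2 sits on O6 and the former H4 sits on O10. So O6-H2 and H4-O10 form, while N4-H4 and N2-H2 break. The pyridone ring ends with a hydroxyl group on C9 and a bare N2.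

The forecaster argued that O6 should be a very strong base and that the proton on N4 should be quite acidic. The trifluoroethoxy group on the same carbon should temper that base somewhat. From these two points the forecaster concluded that the transition state should be early, and it inferred its barrier from that argument. The forecaster expected the two transfers to be concerted but unequal. It reasoned that the pull of O6 on H2 would drive the neutralisation. H2 should therefore stand near the midpoint between N2 and O6 in the transition structure. H4 should stay mainly on N4, and the forecaster pictured its contact to O10 as long.

Behind energies and geometries stands the neural network potential OrbMol v2. The measure is gas-phase electronic energy, from the starting minimum; in that minimum the molecules form a single complex.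

How high is the barrier? The calculation yields a 6.3 kcal/mol barrier. The blind forecast of 3.0 kcal/mol for the barrier ended up 3.3 kcal/mol too low. For the whole step the same computation gives a reaction energy that comes to -0.6 kcal/mol between the two end minima, where the products lie together as one complex. The start is one located arrangement of the partners, in one conformer, which need not be the lowest.

Now the look of the transition state. GFN2-xTB gave the Wiberg bond orders. The two bonds that break measure an N4-H4 distance of 1.05 Å in the path's first minimum and an N2-H2 distance of 1.04 Å at the reactant end. The two bonds that form measure an O6-H2 distance of 1.00 Å at the path's end and an H4-O10 distance of 1.00 Å at the product end of the path.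

Around H2 the saddle point has N2-H2 with a bond order of 0.42 at the saddle and O6-H2 with a bond order of 0.44. Around H4 it has N4-H4 with a bond order of 0.53 and H4-O10 with a bond order of 0.34. In the pyridone ring the computed structure shows O10-C9 with a bond order of 1.30.

The lengths of the same four bonds come next, beginning with the two nitrogen contacts. N4-H4 at the saddle point, 1.20 Å, is shorter than N2-H2, 1.30 Å. The blind guess of 1.25 Å for N2-H2 in the transition structure lay 0.05 Å too short. On the oxygen side, H4-O10 in the transition state, 1.30 Å, is longer than O6-H2, 1.19 Å. The blind forecast of 1.50 Å for H4-O10 at the saddle point proved 0.20 Å too long. The potential was fitted to ωB97M-V with def2-TZVPD. A fit to DFT on like steps lowered the energy of the saddle point by three tenths of a kcal/mol. Electronic energies contain no zero-point energy, while a hydrogen moves in this step. The drawing leaves out a hydrogen bond from a hydrogen on nitrogen of the substrate to a nitrogen of the substrate, present at the start and at the saddle point.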